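`C[Si](C)(C)OC[C@:5]1([O:9]C)[N:7]=[N:4]1`

Let us put the molecule on the board and start at C5. This carbon carries O9 of a methoxy group, and it also carries a methylene group whose oxygen bears a trimethylsilyl group. C5 is bonded to N7 and to N4, and N7-N4 is drawn as a double bond. The reactant holds a three-membered ring.

Here is the step as drawn: `C[Si](C)(C)OC[C@:5]1([O:9]C)[N:7]=[N:4]1>>C[Si](C)(C)OC[C:5][O:9]C.[N:7]#[N:4]`.

Reading across the arrow, C5-N7 and C5-N4 break. N7 and N4 leave as a small molecule of their own, drawn with a triple bond between them. C5 stays behind with O9 and the methylene group.

The step drawn here, read from left to right, is a loss of dinitrogen from a diazirine to a carbene.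

Now the questions for the board. How high is the saddle point between these two ends? Which number do we mean when we say "the barrier"? How far does that number move as we go from one kind of energy to the next? And where does the step end, relative to the reactant?

We need a convention before any number: the level is ωB97M-V/def2-TZVP//B3LYP-D3(BJ)/def2-SVP in the gas phase and the energies are given in electronic energy, unless something else is named; a barrier is counted from the minimum at the reactant end of the path.

For the bare starting point, the calculation finds a barrier in electronic energy above the minimum at the reactant end of the path at ωB97M-V/def2-TZVP//B3LYP-D3(BJ)/def2-SVP in the gas phase that comes to 27.1 kcal/mol.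

Zero-point energy is the vibrational energy that a molecule keeps even in its lowest state. With that term in place, we write a barrier in electronic energy with zero-point energy above the minimum at the reactant end of the path at ωB97M-V/def2-TZVP//B3LYP-D3(BJ)/def2-SVP in the gas phase that comes to 25.1 kcal/mol.

Enthalpy is next on the board, and here we have a barrier in enthalpy above the minimum at the reactant end of the path at ωB97M-V/def2-TZVP//B3LYP-D3(BJ)/def2-SVP in the gas phase that comes to 25.2 kcal/mol.

Free energy comes after that, and the computed value is a barrier in free energy (harmonic, 1 atm) above the minimum at the reactant end of the path at ωB97M-V/def2-TZVP//B3LYP-D3(BJ)/def2-SVP in the gas phase that comes to 25.7 kcal/mol.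

Now we change the treatment of the low modes and arrive at a barrier in free energy (low modes after Grimme, 1 atm) above the minimum at the reactant end of the path at ωB97M-V/def2-TZVP//B3LYP-D3(BJ)/def2-SVP in the gas phase that comes to 25.2 kcal/mol.

That leaves the standard state, which we take in both treatments. The harmonic column carries a barrier in free energy (harmonic, 1 M) above the minimum at the reactant end of the path at ωB97M-V/def2-TZVP//B3LYP-D3(BJ)/def2-SVP in the gas phase that comes to 25.7 kcal/mol. The column with the Grimme treatment carries a barrier in free energy (low modes after Grimme, 1 M) above the minimum at the reactant end of the path at ωB97M-V/def2-TZVP//B3LYP-D3(BJ)/def2-SVP in the gas phase that comes to 25.2 kcal/mol.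

Now we turn to where the step leads.

The calculation also has a 1.6 kcal/mol reaction energy in electronic energy between the minima at the two ends of the path at B3LYP-D3(BJ)/def2-SVP in the gas phase.

The step ends with a -2.7 kcal/mol reaction energy in electronic energy between the minima at the two ends of the path at ωB97M-V/def2-TZVP//B3LYP-D3(BJ)/def2-SVP in the gas phase.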